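`C[S:6]Cc1ccc(F)cc1.COC(=O)[CH2:5][Cl:4]`

Notes to self: sulfide plus chloro ester. On the left, S6 sits between two carbon groups, a methyl group and a benzyl group whose ring has a fluorine para to the methylene. In the other molecule C5 is a methylene carbon, bonded to Cl4 on one side and to the carbonyl carbon of a methyl ester on the other. The drawn reaction: `C[S:6]Cc1ccc(F)cc1.COC(=O)[CH2:5][Cl:4]>>COC(=O)[CH2:5][S@@+:6](C)Cc1ccc(F)cc1.[Cl-:4]`. The step drawn here, read from left to right, is a bimolecular alkylation of a sulfide by an alkyl halide to a sulfonium salt. S6-C5 is the new bond and C5-Cl4 breaks, so S6 ends with three carbons and a formal positive charge, and Cl4 leaves as chloride. Nothing else in the drawing changes its bonds.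

The forecaster pictured S6 as a moderately good nucleophile attacking C5 from the back. It reasoned that the ester carbonyl beside C5 would activate that carbon, and it judged chloride a competent leaving group. The forecaster guessed a barrier from displacements of chloride by sulfides at such a carbon. It reasoned that neutral partners going to an ion pair would make the step somewhat uphill in electronic energy, so the transition state should lean to the product side. The forecaster concluded that the transition state should be late. It expected C5-Cl4 to have come further than S6-C5 at that point, which would make it the bond that changes earlier. The path should run through a single transition state in one continuous stage, with no intermediate.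

Convention for the rest of these notes: energies are given in electronic energy at B3LYP-D3(BJ)/ma-def2-SVP (with p functions on hydrogen) in a conductor-like polarizable continuum model of acetonitrile, unless something else is named, and a barrier is counted from the complex of the two partners; the geometries were optimised in that medium too. Also, by bond order is meant the Wiberg bond order in the IAO basis.

Now the path, with an eye on S6-C5 and C5-Cl4: at 4% of the stretch of the path in which the bonds change the electronic energy at B3LYP-D3(BJ)/ma-def2-SVP (with p functions on hydrogen) in a conductor-like polarizable continuum model of acetonitrile is 4.5 kcal/mol above the complex of the two partners, with S6-C5 at 2.85 Å (bond order 0.06), C5-Cl4 at 1.90 Å (0.87). Where does the transition state lie? The transition state comes at 47% of the stretch of the path in which the bonds change. The blind forecast that the transition state would be late does not hold: judged by how far the bond changes have come at the transition state, 48% on average (under 40% early, over 60% late), the transition state is central; the per cent of the stretch says where it lies on the way, which is another measure.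

How high is the barrier across S6-C5 and C5-Cl4? The calculation gives a barrier in electronic energy above the complex of the two partners at ωB97M-V/def2-TZVP//B3LYP-D3(BJ)/ma-def2-SVP (with p functions on hydrogen) in a conductor-like polarizable continuum model of acetonitrile that comes to 22.7 kcal/mol. For the path itself there is a barrier in electronic energy above the complex of the two partners at B3LYP-D3(BJ)/ma-def2-SVP (with p functions on hydrogen) in a conductor-like polarizable continuum model of acetonitrile that comes to 14.1 kcal/mol. The blind forecast of 22.0 kcal/mol for the barrier in electronic energy above the complex of the two partners at B3LYP-D3(BJ)/ma-def2-SVP (with p functions on hydrogen) in a conductor-like polarizable continuum model of acetonitrile came out 7.9 kcal/mol too high.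

C5-Cl4 is half changed at 43% of the stretch of the path in which the bonds change, and S6-C5 is half changed at 54% of that stretch. On sequence, the blind forecast that C5-Cl4 would change before S6-C5 along the path has the numbers leaning in its favour: they put C5-Cl4 ahead, though not by enough on every measure for a firm call. The forecast that the path would run in one stage holds: along the path the bonds change in one stage.

Back to S6-C5 and C5-Cl4: at 96% of the stretch of the path in which the bonds change the electronic energy at B3LYP-D3(BJ)/ma-def2-SVP (with p functions on hydrogen) in a conductor-like polarizable continuum model of acetonitrile is 0.9 kcal/mol above the complex of the two partners, with S6-C5 at 1.96 Å (bond order 0.87), C5-Cl4 at 2.83 Å (0.05). The point at 96% of that stretch is not the path's end: its energy stands 5.6 kcal/mol above the minimum at the product end of the path. The calculation puts down a reaction energy in electronic energy between the minima at the two ends of the path at B3LYP-D3(BJ)/ma-def2-SVP (with p functions on hydrogen) in a conductor-like polarizable continuum model of acetonitrile that comes to -4.7 kcal/mol.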